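`COCC(COC)=[S:1].C[C:6](=[O:7])[O:8][OH:2]`

The sulfur S1 of `COCC(COC)=[S:1]` is double-bonded to a carbon that carries two methoxymethyl arms. In `C[C:6](=[O:7])[O:8][OH:2]` the oxygen O2 carries the hydrogen H2 and is joined to O8. O8 is bonded to the carbonyl carbon C6, which also bears O7 and a methyl group.

The whole step is drawn as `COCC(COC)=[S:1].C[C:6](=[O:7])[O:8][OH:2]>>COCC(COC)=[S:1]=[O:2].C[C:6]([OH:7])=[O:8]`. As drawn, from left to right, this step is an oxidation of a thiocarbonyl compound at sulfur to a sulfine (a thiocarbonyl oxide) by a peracid. Read from the drawing, S1-O2 forms, H2-O7 forms, O2-H2 breaks and O2-O8 breaks.

How high might the barrier be, and how far down might the step lead? The forecaster reasoned that the soft sulfur would attack the electrophilic peroxide oxygen readily. It thought that the two methoxymethyl arms would temper this slightly. It judged the peracid a typical oxidant. It expected little charge separation and a low barrier. The forecaster reasoned that a weak oxygen-oxygen bond and a carbon-sulfur pi bond would be traded for a strong sulfur-oxygen bond and a stabilised acid, but it was mistaken about the pi bond, which the sulfine keeps. It expected a strongly downhill step with a sulfine bond weaker than a sulfoxide's.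

Which barrier comes first? Unless something else is named, an energy here is an electronic energy at ωB97M-V/def2-TZVP on geometries from B3LYP-D3(BJ)/def2-SVP in the gas phase, and a barrier is counted from the separated molecules. For the saddle point the calculation gives a barrier of 16.1 kcal/mol in electronic energy above the separated molecules at ωB97M-V/def2-TZVP//B3LYP-D3(BJ)/def2-SVP in the gas phase. The blind forecast of 10.0 kcal/mol for the barrier in electronic energy above the separated molecules at ωB97M-V/def2-TZVP//B3LYP-D3(BJ)/def2-SVP in the gas phase came out 6.1 kcal/mol too low.

What do the other kinds of energy make of this climb? Zero-point energy comes first, with a barrier of 15.5 kcal/mol in electronic energy with zero-point energy above the separated molecules at ωB97M-V/def2-TZVP//B3LYP-D3(BJ)/def2-SVP in the gas phase. Enthalpy comes next, with a barrier of 15.7 kcal/mol in enthalpy above the separated molecules at ωB97M-V/def2-TZVP//B3LYP-D3(BJ)/def2-SVP in the gas phase. Harmonic free energy brings a barrier of 26.0 kcal/mol in free energy (harmonic, 1 atm) above the separated molecules at ωB97M-V/def2-TZVP//B3LYP-D3(BJ)/def2-SVP in the gas phase. Its counterpart at the other standard state is a barrier of 24.1 kcal/mol in free energy (harmonic, 1 M) above the separated molecules at ωB97M-V/def2-TZVP//B3LYP-D3(BJ)/def2-SVP in the gas phase.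

The treatment of low modes after Grimme gives each vibration an entropy between that of a harmonic oscillator and that of a free rotor, closer to the rotor the softer the vibration, while zero-point energy and enthalpy stay harmonic. That treatment arrives at a barrier of 27.8 kcal/mol in free energy (low modes after Grimme, 1 atm) above the separated molecules at ωB97M-V/def2-TZVP//B3LYP-D3(BJ)/def2-SVP in the gas phase. At the other standard state it arrives at a barrier of 25.9 kcal/mol in free energy (low modes after Grimme, 1 M) above the separated molecules at ωB97M-V/def2-TZVP//B3LYP-D3(BJ)/def2-SVP in the gas phase.

What does the choice of level do on unchanged geometries? On the geometries optimised at B3LYP-D3(BJ)/def2-SVP, the saddle point's and those of the minima on both sides, the barrier in electronic energy above the separated molecules in the gas phase comes to 4.4 kcal/mol at B3LYP-D3(BJ)/def2-SVP, 16.9 kcal/mol at M06-2X/6-311+G(d,p), 19.2 kcal/mol at M06-2X/def2-TZVP, 16.0 kcal/mol at ωB97X-D/def2-TZVP and 16.1 kcal/mol at ωB97M-V/def2-TZVP. Each of these can be set beside the geometry's own level. Set against B3LYP-D3(BJ)/def2-SVP, M06-2X/6-311+G(d,p)//B3LYP-D3(BJ)/def2-SVP raises the barrier, counted from the separated molecules, by 12.5 kcal/mol, both in electronic energy in the gas phase. In the same way, set against B3LYP-D3(BJ)/def2-SVP, M06-2X/def2-TZVP//B3LYP-D3(BJ)/def2-SVP raises the barrier, counted from the separated molecules, by 14.8 kcal/mol, both in electronic energy in the gas phase. Likewise, set against B3LYP-D3(BJ)/def2-SVP, ωB97X-D/def2-TZVP//B3LYP-D3(BJ)/def2-SVP raises the barrier, counted from the separated molecules, by 11.6 kcal/mol, both in electronic energy in the gas phase.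

What does a continuum solvent do to the barrier? Going from the gas phase to a conductor-like polarizable continuum model of acetonitrile at B3LYP-D3(BJ)/def2-SVP, in electronic energy, moves the barrier, counted from the separated molecules, by 0.2 kcal/mol, which counts as about the same. With the second model of that solvent, going from the gas phase to the SMD (solvation model based on density) continuum model of acetonitrile at B3LYP-D3(BJ)/def2-SVP, in electronic energy, raises the barrier, counted from the separated molecules, by 1.6 kcal/mol. Turning to the second solvent, going from the gas phase to a conductor-like polarizable continuum model of toluene at B3LYP-D3(BJ)/def2-SVP, in electronic energy, moves the barrier, counted from the separated molecules, by 0.1 kcal/mol, which counts as about the same. Its second model completes the series: going from the gas phase to the SMD (solvation model based on density) continuum model of toluene at B3LYP-D3(BJ)/def2-SVP, in electronic energy, raises the barrier, counted from the separated molecules, by 1.2 kcal/mol.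

Where does the step lead? The path shows a reaction energy of -57.8 kcal/mol in electronic energy between the minima at the two ends of the path at ωB97M-V/def2-TZVP//B3LYP-D3(BJ)/def2-SVP in the gas phase. The path also shows a reaction energy of -49.9 kcal/mol in electronic energy between the minima at the two ends of the path at B3LYP-D3(BJ)/def2-SVP in the gas phase. The separated molecules show a reaction energy of -50.2 kcal/mol in electronic energy between the separate, relaxed molecules of the two sides at ωB97M-V/def2-TZVP//B3LYP-D3(BJ)/def2-SVP in the gas phase. The blind forecast of -45.0 kcal/mol for the reaction energy in electronic energy between the separate, relaxed molecules of the two sides at ωB97M-V/def2-TZVP//B3LYP-D3(BJ)/def2-SVP in the gas phase came out 5.2 kcal/mol too high.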